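The forecaster could see the drawing of the step, the bonds that change, the level and the medium, and it could see no number of the calculation. The step as drawn is `COC(OC)[C:4]#[C:3][CH2:5][O:1][S:6]c1ccccc1>>COC(OC)[C:4](=[C:3]=[CH2:5])[S@@:6](c1ccccc1)=[O:1]`. The step drawn here, read from left to right, is a [2,3]-sigmatropic rearrangement of a propargylic sulfenate to an allenyl sulfoxide.

Read the left side from the phenyl ring inward. S6 carries the phenyl ring and is joined by a single bond to O1. O1 is joined to C5, a methylene carbon, and C5 is joined to C3. C3 and C4 share the triple bond, and C4 carries the carbon with the two methoxy groups. On the right side S6 is bonded to C4 and carries O1 as a double bond, C5 is a methylene end, and C3 is the middle carbon of the allene. The phenyl ring and the two methoxy groups appear unchanged on both sides. Nothing leaves the molecule, so reactant and product are isomers. C4-S6 forms and C5-O1 breaks. In the drawing C3-C5 rises to a double bond and O1-S6 rises to a double bond, while C4-C3 goes from a triple to a double bond. At the transition state the atoms S6, O1, C5, C3 and C4 form a ring of five atoms. The question is how far each of these changes has gone when the molecule stands at the top of the path.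

The forecaster reasoned that a sulfur-oxygen double bond and a carbon-sulfur bond would replace a weak sulfur-oxygen single bond and a carbon-oxygen bond. It reasoned that the step should therefore run strongly downhill. The forecaster concluded that the transition state should be early. The forecaster expected the forming C4-S6 bond to be long at that point and well beyond its final length. It expected the breaking C5-O1 bond to be only moderately stretched from its starting value. The forecaster argued that the electrons should run around the ring with no appreciable separation of charge. It reasoned that this cyclic flow should keep the barrier down.

Now the optimised structures, beginning with the bond that breaks. The reactant has a C5-O1 distance of 1.43 Å at the reactant end of the path. The saddle point shows a C5-O1 distance of 1.86 Å at the transition state. The forecast of 1.95 Å for C5-O1 came out 0.09 Å too long, which counts as a hit.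

The forming bond is next. The sulfoxide carries a C4-S6 distance of 1.86 Å at the product end of the path. The saddle point has a C4-S6 distance of 2.29 Å at the transition state. The forecast of 2.45 Å for C4-S6 came out 0.16 Å too long.

Distances alone leave open how much of the bonding has shifted at the top of the path, and bond orders speak to that. The bond orders are of Wiberg's kind, in the IAO basis and the charges are IAO charges, at B3LYP-D3(BJ)/def2-SVP. The saddle point has C4-S6 with a bond order of 0.38 at the transition state and C5-O1 with a bond order of 0.50. C4-S6 has covered 49% of the way to its product bond order, and C5-O1 has covered 47% of the way to its product bond order. The two forming and breaking bonds have made 48% of their change in bond order on average. As to the look of the transition state, the blind forecast that the transition state would be early does not hold: the transition state is central. Along the path the bonds change in one stage, and along the path C4-S6 and C5-O1 change together. At the transition state, C4-S6 and C5-O1 are about equally far along. Around the rest of the ring the same structure has C3-C5 with a bond order of 1.39 at the transition state, O1-S6 with a bond order of 1.11 and C4-C3 with a bond order of 2.31.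

That leaves the energy. The level is ωB97M-V/def2-TZVP//B3LYP-D3(BJ)/def2-SVP in the gas phase, the energies are given in enthalpy and a barrier is counted from the minimum at the reactant end of the path, unless something else is named. Across the whole step the calculation arrives at a reaction energy of -3.7 kcal/mol at ωB97M-V/def2-TZVP//B3LYP-D3(BJ)/def2-SVP in the gas phase, in enthalpy, between the minima at the two ends of the path. Surrounding the molecule with a solvent is the next question. At B3LYP-D3(BJ)/def2-SVP, in electronic energy, the SMD (solvation model based on density) continuum model of acetonitrile in place of the gas phase moves the barrier, counted from the reactant at its lowest located minimum, by 0.4 kcal/mol: the two values count as about the same. At B3LYP-D3(BJ)/def2-SVP, in electronic energy, the SMD (solvation model based on density) continuum model of toluene in place of the gas phase moves the barrier, counted from the reactant at its lowest located minimum, by 0.2 kcal/mol: the two values count as about the same.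

Then comes the height of the climb itself. In the calculation, the barrier in enthalpy above the minimum at the reactant end of the path in the gas phase, always with the saddle point and the minima on both sides as optimised at B3LYP-D3(BJ)/def2-SVP, comes to 18.6 kcal/mol at B3LYP-D3(BJ)/def2-SVP, 24.0 kcal/mol at M06-2X/6-311+G(d,p), 24.2 kcal/mol at M06-2X/6-31G(d), 23.1 kcal/mol at ωB97X-D/6-311+G(d,p) and 19.8 kcal/mol at ωB97M-V/def2-TZVP. The blind forecast of 19.0 kcal/mol for the barrier in enthalpy above the minimum at the reactant end of the path at ωB97M-V/def2-TZVP//B3LYP-D3(BJ)/def2-SVP in the gas phase came out 0.8 kcal/mol too low, which counts as a hit.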